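`C/[N:4]=[N+:7](\C)[N-:9]C(=O)C(F)(F)F.C1C[CH:3]=[CH:2]O1>>C[N:4]1[N:7](C)[N:9](C(=O)C(F)(F)F)[C@H:2]2OCC[C@@H:3]12`

`C/[N:4]=[N+:7](\C)[N-:9]C1CC1.C1C[CH:3]=[CH:2]O1>>C[N:4]1[N:7](C)[N:9](C2CC2)[C@@H:2]2OCC[C@H:3]12`

The pair shown is made of two reactions of a single class: from left to right as drawn, a 1,3-dipolar cycloaddition of an azimine to an alkene each time.

The single change between the two structures is the group on N9: a trifluoroacetyl group in the trifluoroacetyl member, a cyclopropyl group in the cyclopropyl member. On the left-hand side of each reaction stand two separate molecules. One is an open chain of three nitrogens, N4, N7 and N9, with a double bond between N4 and N7, a formal positive charge on N7 and a formal negative charge on N9. The other is a ring of five atoms, four carbons and one oxygen, with a double bond between C3 and C2; C2 is the ring carbon bonded to the oxygen. On the right-hand side of each reaction stands one molecule with two fused rings. Two bonds form, N4-C3 and N9-C2, in both members. N4-N7 drops to a single bond, and C3-C2 drops to a single bond. The three nitrogens, C2 and C3 now make a new ring of five atoms, which shares C3-C2 with the oxygen ring, and the formal charges are gone. No pair of bonded atoms comes apart. In the trifluoroacetyl member the carbonyl carbon of the group is bonded directly to N9 on both sides, and in the cyclopropyl member a ring carbon of the group is. N9 is one of the atoms whose bonds change, and on the right-hand side it holds the group, N7 and C2.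

Two reaction energies within 1.0 kcal/mol of each other are too close to call; otherwise the more negative one is named as the lower; one definition serves both members: right-hand side less left-hand side, taken between the separate, relaxed molecules of the two sides; the same structures, optimised at B3LYP-D3(BJ)/def2-SVP, are used for both kinds of energy, and the harmonic frequencies come from that level; what is compared throughout is the reaction energy at B3LYP-D3(BJ)/def2-SVP in the gas phase; zero-point correction means adding, for each molecule, the energy that its harmonic vibrations keep at absolute zero.

In electronic energy, -43.4 kcal/mol is computed as the reaction energy of the trifluoroacetyl member, -50.4 kcal/mol as that of the cyclopropyl member; the difference comes to 7.0 kcal/mol, and the lower value belongs to the cyclopropyl member.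

In the zero-point-corrected energy the trifluoroacetyl member shows a reaction energy of -39.0 kcal/mol, the cyclopropyl member one of -45.6 kcal/mol, so that the cyclopropyl member lies 6.6 kcal/mol lower.

On paper, the cyclopropyl member's reaction forwards and the trifluoroacetyl member's backwards add up to an exchange, whose energy is the cyclopropyl member's reaction energy less the trifluoroacetyl member's.

On going from electronic energy to the zero-point-corrected energy the reaction energy of the trifluoroacetyl member shifts by +4.4 kcal/mol, the one of the cyclopropyl member by +4.8 kcal/mol; that takes the difference from -7.0 kcal/mol to -6.6 kcal/mol: a change of 0.4 kcal/mol.

In this class, where 289 pairs of 214 reactions are counted, by size, reaction energies shift by 4.7 kcal/mol in the median and differences change by 0.2 kcal/mol; eight in ten differences change by no more than 0.5 kcal/mol; 224 pairs can be ranked in electronic energy, and in the zero-point-corrected energy the ranking is unchanged in 217, reversed in none and lost, as too close, in 7; this pair was itself counted.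

In the case of one more pair from this class, estimate the difference in the zero-point-corrected energy by the one in electronic energy; eight times out of ten the two lie within 0.5 kcal/mol; the ranking is kept in 217 of 224 ranked pairs; single reaction energies are shifted at least twice as much, 4.7 kcal/mol against 0.2 kcal/mol in the median; what is measured is the change of the kind of energy, not the error of the harmonic treatment.

Held against that rule, this pair's difference changes by 0.4 kcal/mol, within the rule's 0.5 kcal/mol; and the cyclopropyl member keeps the lower reaction energy from electronic energy to the zero-point-corrected energy.

How often such an estimate holds was counted on some computed cases of the class; for further cases it may hold less often.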